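`[CoH:1]<-1(<-[C-]#[O+])(<-[P:3](C)(C)C)(<-[C-]#[O+])<-[CH2:5]=[CH:4]1CNc1ncc(Br)c(n1)Nc1cc([nH]n1)C`

A: The organic partner is a terminal alkene, C4-C5, held side-on by Co1, and the side arm on C4 ends in a bromopyrimidine joined through an amine to a methylpyrazole.

B: Show me the step.

A: Here it is: `[CoH:1]<-1(<-[C-]#[O+])(<-[P:3](C)(C)C)(<-[C-]#[O+])<-[CH2:5]=[CH:4]1CNc1ncc(Br)c(n1)Nc1cc([nH]n1)C>>[Co:1](<-[C-]#[O+])([C@@H:4]([CH3:5])CNc1nc(c(cn1)Br)Nc1n[nH]c(c1)C)(<-[P:3](C)(C)C)<-[C-]#[O+]`

B: What else sits on the metal?

A: The ligands on Co1 at the start include trimethylphosphine and two carbon monoxide ligands. Co1 also carries H1.

B: And what happens to H1?

A: What happens here is a hydride shift from cobalt to the end carbon of a bound alkene.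

B: Which bonds take part?

A: C5-H1 forms while Co1-H1 and Co1-C5 turn into an agostic contact.

B: Go on.

A: Both energies and geometries were obtained with a neural network potential named OrbMol v2; OrbMol v2 was fitted to ωB97M-V/def2-TZVPD, and a small network taught at that level on like steps corrected both geometries and energies. The complex was taken as a singlet at all three points. This is one step of the cycle, from a complex taken as already formed. One arrangement of the ligands was computed. No other reactive group of the molecule was tried.

B: The forecaster had the drawing, the kind of step, the method and a note on the starting form, and no number. The forecaster began from an electron-saturated metal with H1 opposite P3, and it reasoned that the alkene had to turn about its axis to Co1 before C5 could reach H1. It judged that this turn cost some back-donation from the metal, and it expected a saddle point joining a partly turned alkene to hydrogen migration. It reasoned that the strong donor opposite H1 weakened the bond to that hydrogen and made it hydridic, which helped migration. It judged that the side arm at C4 added some bulk but stayed remote from the changing bonds, and it expected a modest barrier. It judged the product an electron-deficient secondary alkyl and expected a weak agostic contact to recover part of the loss, leaving the step mildly uphill. From that uphill step the forecaster reasoned that the saddle point came fairly late, yet it expected the metal to keep strong contact with the moving hydrogen.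

A: Now the calculation. Energies are gas-phase electronic energy, counted from the starting form.

B: What does the step take?

A: The step takes a climb of 9.2 kcal/mol to the saddle point. A single initial conformer lies behind the barrier. The end lies 1.4 kcal/mol above the start. That leaves 7.8 kcal/mol for the reverse step.

B: And the forecast?

A: On the barrier the forecaster gave 13.0 kcal/mol, which is 3.8 kcal/mol too high. On the end minus the start the forecaster gave 5.0 kcal/mol, which is 3.6 kcal/mol too high. Zero-point energy is left out of the electronic energies, and a hydrogen moves in this step.

B: And the alkene?

A: The alkene starts turned across the bond from Co1 to H1 and has not fully lined up at the saddle point. In the reactant form C4-C5 is 1.39 Å, at the saddle point 1.40 Å, in the product form 1.50 Å.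

B: And P3?

A: On Co1, P3 starts opposite H1, and at the end it stands beside H1.

B: And H1?

A: At the saddle point C5-H1 is 1.61 Å, in the product form 1.16 Å. On C5-H1 at the transition state the forecaster named 1.68 Å, which is 0.07 Å too long. Co1-H1 runs from 1.46 Å through 1.49 Å at the saddle to 1.76 Å. On Co1-H1 at the saddle the forecaster said 1.53 Å, which is 0.04 Å too long. The angle Co1-H1-C5 measures 85° at the saddle point.

B: And the carbons on Co1?

A: Co1-C5 is 2.10 Å at the transition state, against 2.07 Å in the reactant form and 2.21 Å in the product form. At the transition state Co1-C4 is 2.06 Å, in the product form 1.95 Å. By the C4-C5, Co1-H1 and Co1-C5 lengths, the saddle point comes earlier than the forecaster's guess of "fairly late". At the end H1 and C5 are held by Co1 in an agostic contact that is not drawn. Which carbon ends on cobalt was set by the drawing and not found by the calculation.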